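In `CN1[CH2:5][C:2](c2ccc(Cl)cc2)=[C:9](C)[CH2:1]1>>Cn1[cH:5][c:2](-c2ccc(Cl)cc2)[c:9](C)[cH:1]1.[H][H]`, which bonds change, and how high is the barrier of this step?

H5-H1 has to be made, and H5-C5 and C1-H1 have to be broken. One bond forms, two bonds break, and the ring gives up a hydrogen molecule. The reactant is a five-membered ring of the nitrogen, C5, C2, C9 and C1. The nitrogen carries a methyl group, C2 carries a para-chlorophenyl group and C9 carries a second methyl group. The double bond of the reactant ring is C2-C9. C5 and C1 are the two methylene carbons of the ring, and each stands between the nitrogen and one end of that double bond. H5 is bonded to C5 and H1 is bonded to C1. The two departing hydrogens therefore come from different carbons, and these carbons are not bonded to each other: the nitrogen links them on one side, C2 and C9 on the other. Each of the two carbons keeps its other hydrogen. The two ends differ as drawn, with C5 next to the aryl-bearing C2 and C1 next to the methyl-bearing C9. The carbon framework then has to take up the two valences freed at C5 and C1. C5-C2 rises to a double bond, C9-C1 rises to a double bond, and C2-C9 drops to a single bond. The product ring holds the same five atoms, now with a double bond on each side of the nitrogen and no methylene carbon. All six changes belong to the same step, and what remains to ask is the height of its barrier.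

Each number in a solvent rests on single points at the gas-phase geometries, in electronic energy at B3LYP-D3(BJ)/def2-SVP, and is set against the gas phase; the barrier is counted from the minimum at the reactant end of the path; up to 0.5 kcal/mol counts as about the same. The calculation gives a barrier of 45.7 kcal/mol in the gas phase. The nitrogen keeps its methyl group and both of its ring bonds through this step. With the conductor-like model, acetonitrile lowers the barrier by 1.1 kcal/mol; toluene lowers it by 0.6 kcal/mol. With SMD, acetonitrile lowers the barrier by 0.9 kcal/mol; toluene lowers it by 0.2 kcal/mol: the second counts as about the same as in the gas phase. Which of the two continuum models is used, the conductor-like one or SMD, moves the barrier by no more than 0.5 kcal/mol for either solvent. The charges are IAO charges. The named atoms are the methylene carbons C1 and C5, the alkene carbons C2 and C9, and the hydrogens H1 and H5: at them H5-C5 and C1-H1 break, H5-H1 forms, C5-C2 and C9-C1 rise to double bonds, and C2-C9 drops to a single bond. At the transition state the named atoms bear 0.22 e less charge, signs aside, than at the reactant end of the path. Of every 100 steps computed alike whose named atoms bear over 0.10 e less charge, signs aside, at the transition state, acetonitrile in the conductor-like model lowers the barrier in 31, leaves it about the same in 35 and raises it in 34: this step is one of the 31 with the lower barrier; in SMD acetonitrile lowers this step's barrier.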